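`[CH:6]#[N+:7][O-:3].CC[C:1](C(F)(F)F)=[O:8]`

Both reactions start from the same molecule, `[CH:6]#[N+:7][O-:3]`, with carbon C6, nitrogen N7 and oxygen O3 in a row, a formal plus on N7 and a formal minus on O3. In both it meets a ketone whose carbonyl carbon C1 bears a trifluoromethyl group and whose carbonyl oxygen is O8. For one of the pair the step is drawn as `[CH:6]#[N+:7][O-:3].CC[C:1](C(F)(F)F)=[O:8]>>CC[C@:1]1(C(F)(F)F)[O:3][N:7]=[CH:6][O:8]1`.

Two bonds form in the same step, C6-O8 and O3-C1. C6-N7 drops to a double bond and O8-C1 drops to a single bond. The product is a ring of five atoms, O3, N7, C6, O8 and C1, with no formal charge left.

What differs? Only the other group on C1. In the ethyl member the ketone is `CC[C:1](=[O:8])C(F)(F)F`, and in the difluoromethyl member it is `[O:8]=[C:1](C(F)F)C(F)(F)F`. The changed group sits directly on C1, an atom that gains a bond in this step. What does that do to the barrier?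

For the energies, here the level is ωB97M-V/def2-TZVP//B3LYP-D3(BJ)/def2-SVP in the gas phase, energies are told in electronic energy and a barrier is measured from the separated molecules, save where something else is named. In the calculation, going from the difluoromethyl member to the ethyl member raises the barrier in electronic energy above the separated molecules at ωB97M-V/def2-TZVP//B3LYP-D3(BJ)/def2-SVP in the gas phase by 5.0 kcal/mol, from 7.2 kcal/mol to 12.2 kcal/mol.

How does each transition state look at the atom that carries the change? The group stands on C1. The bond to ask about next is O3-C1. O3-C1 at the transition state of the ethyl member, 2.11 Å, is longer than that bond at the transition state of the difluoromethyl member, 2.06 Å.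

Charge on the same atom is the next thing to read. The bond orders are of Wiberg's kind, in the IAO basis and the charges are IAO charges, at B3LYP-D3(BJ)/def2-SVP. The charge on C1 at the transition state of the ethyl member, 0.31 e, is more positive than that at the transition state of the difluoromethyl member, 0.26 e.

And the other new bond, C6-O8, with the atoms at the two ends of the starting molecule? The two members are about the same in the C6-O8 distance, the charge on C6 and the charge on O3, all at the transition state. O8, the atom that C6 reaches, carries a charge of -0.40 e on O8 at the transition state of the ethyl member and a charge of -0.38 e on O8 at the transition state of the difluoromethyl member.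

How evenly do the two new bonds stand within each member? O3-C1 at the transition state of the ethyl member, 2.11 Å, is longer than C6-O8, 1.97 Å, and at the transition state of the ethyl member, O3-C1 and C6-O8 are about equally far along. Set beside it, O3-C1 at the transition state of the difluoromethyl member, 2.06 Å, is longer than C6-O8, 1.98 Å.

Where along the path do the two saddle points lie? The transition state is early in both members.

Where does the step end? The reaction energy in electronic energy between the separate, relaxed molecules of the two sides at ωB97M-V/def2-TZVP//B3LYP-D3(BJ)/def2-SVP in the gas phase for the difluoromethyl member, -44.8 kcal/mol, is lower than that for the ethyl member, -41.5 kcal/mol.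

How far does the barrier depend on the method behind the energy? The barrier in electronic energy above the separated molecules at B3LYP-D3(BJ)/def2-SVP in the gas phase for the ethyl member, 10.0 kcal/mol, is higher than that for the difluoromethyl member, 5.6 kcal/mol.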